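One bond has to be made in `C[C:6](=[CH2:9])/[CH:2]=[CH:4]\[CH:10]=[CH:11]/[C:5](C=O)=[CH2:3]>>C/[C:6]1=[CH:2]/[CH:4]=[CH:10]\[CH:11]=[C:5](\C=O)[CH2:3][CH2:9]1`: C9-C3, which joins the two methylene ends of the chain. C9-C6, C2-C4, C10-C11 and C5-C3 each drop to a single bond, and C6-C2, C4-C10 and C11-C5 each rise to a double bond. The drawn product `C/[C:6]1=[CH:2]/[CH:4]=[CH:10]\[CH:11]=[C:5](\C=O)[CH2:3][CH2:9]1` is an eight-membered carbon ring that carries the formyl group on C5 and the methyl group on C6. As drawn, from left to right, this step is an 8 pi electrocyclic ring closure of an octatetraene. The barrier is counted from the lowest conformer of the tetraene; the reactant end of the computed path is a coiled form of the chain that lies above that conformer, so a height counted from that end is smaller and is not the barrier of the reaction. The saddle point and the minima on both sides were optimised at B3LYP-D3(BJ)/def2-SVP; every other level named below is a single point on those structures. How high is the barrier at each level, what is the reaction energy, and how far do these numbers differ from the values at the level of the optimisation? The level is B3LYP-D3(BJ)/def2-SVP in the gas phase, the energies are given in electronic energy and a barrier is counted from the reactant at its lowest located minimum, unless something else is named. The level of the optimisation itself yields a barrier of 5.4 kcal/mol above the reactant at its lowest located minimum, in electronic energy at B3LYP-D3(BJ)/def2-SVP in the gas phase. For the step as a whole, the calculation arrives at a reaction energy that comes to -21.6 kcal/mol between the reactant and the product, each at its lowest located minimum, in electronic energy at B3LYP-D3(BJ)/def2-SVP in the gas phase. The first single point leaves the dispersion term out of the energy and yields a barrier of 8.7 kcal/mol above the reactant at its lowest located minimum, in electronic energy at B3LYP/def2-SVP//B3LYP-D3(BJ)/def2-SVP in the gas phase. The overall balance then stands at a reaction energy that comes to -19.0 kcal/mol between the reactant and the product, each at its lowest located minimum, in electronic energy at B3LYP/def2-SVP//B3LYP-D3(BJ)/def2-SVP in the gas phase. At B3LYP-D3(BJ)/def2-SVP, in electronic energy, the D3(BJ) dispersion term lowers the barrier, counted from the reactant at its lowest located minimum, by 3.3 kcal/mol. Next in line is a change of basis set alone, which gives a barrier of 6.5 kcal/mol above the reactant at its lowest located minimum, in electronic energy at B3LYP-D3(BJ)/def2-TZVP//B3LYP-D3(BJ)/def2-SVP in the gas phase. The two minima are then separated by a reaction energy that comes to -18.3 kcal/mol between the reactant and the product, each at its lowest located minimum, in electronic energy at B3LYP-D3(BJ)/def2-TZVP//B3LYP-D3(BJ)/def2-SVP in the gas phase. Set against B3LYP-D3(BJ)/def2-SVP, B3LYP-D3(BJ)/def2-TZVP//B3LYP-D3(BJ)/def2-SVP raises the barrier, counted from the reactant at its lowest located minimum, by 1.1 kcal/mol; both barriers are in electronic energy in the gas phase. A change of functional and basis set at once leads to a barrier of 8.0 kcal/mol above the reactant at its lowest located minimum, in electronic energy at M06-2X/6-31G(d)//B3LYP-D3(BJ)/def2-SVP in the gas phase. The step as a whole here has a reaction energy that comes to -24.3 kcal/mol between the reactant and the product, each at its lowest located minimum, in electronic energy at M06-2X/6-31G(d)//B3LYP-D3(BJ)/def2-SVP in the gas phase. Set against B3LYP-D3(BJ)/def2-SVP, M06-2X/6-31G(d)//B3LYP-D3(BJ)/def2-SVP raises the barrier, counted from the reactant at its lowest located minimum, by 2.6 kcal/mol; both barriers are in electronic energy in the gas phase. One further functional, with the basis set of the second single point, provides a barrier of 5.7 kcal/mol above the reactant at its lowest located minimum, in electronic energy at PBE0-D3(BJ)/def2-TZVP//B3LYP-D3(BJ)/def2-SVP in the gas phase. Its overall balance is a reaction energy that comes to -24.3 kcal/mol between the reactant and the product, each at its lowest located minimum, in electronic energy at PBE0-D3(BJ)/def2-TZVP//B3LYP-D3(BJ)/def2-SVP in the gas phase. Set against B3LYP-D3(BJ)/def2-SVP, PBE0-D3(BJ)/def2-TZVP//B3LYP-D3(BJ)/def2-SVP moves the barrier, counted from the reactant at its lowest located minimum, by 0.3 kcal/mol: the two values count as about the same; both barriers are in electronic energy in the gas phase.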